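`[N-:9]=[N+:8]=[O:5].C[C:1](C)=[CH:4]OC(F)(F)F`

Two bonds have to be made, O5-C4 and N9-C1, in `[N-:9]=[N+:8]=[O:5].C[C:1](C)=[CH:4]OC(F)(F)F>>C[C:1]1(C)[N:9]=[N:8][O:5][C@H:4]1OC(F)(F)F`. As drawn, from left to right, this step is a 1,3-dipolar cycloaddition of nitrous oxide to an alkene. Nothing in that drawing goes unchecked, so read it atom by atom. On the left, `[N-:9]=[N+:8]=[O:5]` is a chain of three atoms: N9 at one end, N8 in the middle, O5 at the other end. N8 carries the positive formal charge and N9 the negative one. The partner `C[C:1](C)=[CH:4]OC(F)(F)F` holds a double bond between C1 and C4. C1 bears two methyl groups. C4 bears one hydrogen and an oxygen that carries the trifluoromethyl group. Each new bond joins an end of the chain to one carbon of the double bond: N9 goes to C1, O5 goes to C4. The product `C[C:1]1(C)[N:9]=[N:8][O:5][C@H:4]1OC(F)(F)F` holds a five-membered ring. Around it run C1, N9, N8, O5 and C4. C4-C1 drops to a single bond. O5-N8 drops to a single bond as well.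

First the terms of the numbers. The level is B3LYP-D3(BJ)/def2-SVP in the gas phase, the energies are given in electronic energy and a barrier is counted from the complex of the two partners, unless something else is named. The bond orders are of Wiberg's kind, in the IAO basis.

Take a point on the climb: how long are O5-C4 and N9-C1 there? 25% into the stretch of the path in which the bonds change, the electronic energy at B3LYP-D3(BJ)/def2-SVP in the gas phase stands at 27.1 kcal/mol above the complex of the two partners; O5-C4 is 2.26 Å long (bond order 0.17), N9-C1 is 2.17 Å long (0.23).

How high is the barrier that C1 and C4 have to cross? The calculation gives a 29.6 kcal/mol barrier at B3LYP-D3(BJ)/def2-SVP in the gas phase, in electronic energy, above the complex of the two partners. Beside it stands a 33.9 kcal/mol barrier at ωB97M-V/def2-TZVP//B3LYP-D3(BJ)/def2-SVP in the gas phase, in electronic energy, above the complex of the two partners.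

And where on the way does the transition state lie? 41% of the stretch of the path in which the bonds change lies before the transition state. And by the bond orders of O5-C4 and N9-C1? The two forming bonds have made 38% of their change in bond order at the transition state, on average: by that measure (under 40% early, over 60% late) it is early; where it lies on the way, in per cent of the stretch, is another measure.

The path runs in one stage. Do O5-C4 and N9-C1 change together, or one after the other? Along the path O5-C4 lags behind N9-C1. How firm is that, bond by bond? N9-C1 has made half of its change by 44% of the stretch of the path in which the bonds change, and O5-C4 has made half of its change by 59% of that stretch.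

Now O5-C4 and N9-C1 once more: how long are they beyond the transition state? 51% into the stretch of the path in which the bonds change, the electronic energy at B3LYP-D3(BJ)/def2-SVP in the gas phase stands at 28.1 kcal/mol above the complex of the two partners; O5-C4 is 2.02 Å long (bond order 0.42), N9-C1 is 1.89 Å long (0.57). The path goes on beyond the point at 51% of that stretch: the energy there is still 34.8 kcal/mol above the minimum at the product end of the path. For the step as drawn, the calculation finds a reaction energy of -6.7 kcal/mol at B3LYP-D3(BJ)/def2-SVP in the gas phase, in electronic energy, between the minima at the two ends of the path. B3LYP-D3(BJ)/def2-SVP puts this step's reaction energy too high: on the same geometries ωB97M-V/def2-TZVP gives -13.8 kcal/mol.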